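`CC[C:5]#[N+:6][CH2-:7].C/[N:8]=[CH:9]/CC(F)(F)F`

Bonds to make: C5-C9 and C7-N8; no bond is drawn breaking outright, and the whole change reads from `CC[C:5]#[N+:6][CH2-:7].C/[N:8]=[CH:9]/CC(F)(F)F>>CC[C:5]1=[N:6][CH2:7][N:8](C)[C@@H:9]1CC(F)(F)F`. As drawn, from left to right, this step is a 1,3-dipolar cycloaddition of a nitrile ylide to an imine. The ylide is a chain of three atoms, C5, N6 and C7. C5 carries the ethyl group and is triply bonded to N6, which holds the formal positive charge. C7 is the methylene end and holds the formal negative charge. In the imine, N8 carries a methyl group, and C9 carries one hydrogen and a trifluoroethyl group. The drawing puts those two carbon groups on opposite sides of the double bond. C9-N8 drops to a single bond, and the triple bond of the ylide is drawn double in the product. New in the product is a neutral five-membered ring. C5 now bears C9, and C7 is a methylene between two nitrogens. N8 now bears three carbons, and C9 is a stereocentre, drawn as one configuration. Geometries from B3LYP-D3(BJ)/def2-SVP; on them electronic energies in the gas phase, barriers from the separated molecules. Between B3LYP-D3(BJ)/def2-SVP and ωB97M-V/def2-TZVP this step's barrier moves by +2.3 kcal/mol: from 2.5 kcal/mol to 4.8 kcal/mol. Computed alike, 31 steps of its class show a median move of +2.3 kcal/mol; eight of ten of those steps lie between +1.9 kcal/mol and +3.1 kcal/mol: this step lies inside that span. For a next step of this class computed alike, add the class's median to its barrier at B3LYP-D3(BJ)/def2-SVP and allow 0.8 kcal/mol either way for the barrier at ωB97M-V/def2-TZVP: in the class itself that held for eight of ten or more of the steps. Before anything is added, this step's two barriers stand 2.3 kcal/mol apart; the class's median added gives a sum of 4.8 kcal/mol, 0.0 kcal/mol away: within the allowance. The 31 steps counted include this step.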